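`C[C:2](O)=[O:1].[H]/[N:6]=[C:8](/C)N`

Four atoms make up the ring in which the bonds change at the saddle point, C2, O1, C8 and N6 in that order round it, in the reaction `C[C:2](O)=[O:1].[H]/[N:6]=[C:8](/C)N>>C[C@@:2]1(O)[O:1][C@:8](C)(N)[NH:6]1`. The class of this step gathers steps that start from two molecules, drawn from a public data set and recomputed at one level, in each of which, as here, a carbon-nitrogen bond forms, a carbon-oxygen bond forms, a carbon-nitrogen double bond becomes a single bond and a carbon-oxygen double bond becomes a single bond. The class takes in which changing bonds share an atom and leaves out all else in a structure; in size the members go up to 9 non-hydrogen atoms.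

The first molecule is acetic acid, `C[C:2](=[O:1])O`. Its carboxyl carbon C2 carries a methyl group and a hydroxyl group and is double-bonded to the carbonyl oxygen O1. The second molecule is acetamidine, `[H]/[N:6]=[C:8](/C)N`. Its central carbon C8 carries a methyl group and an amino group and is double-bonded to the imine nitrogen N6, which bears one hydrogen. Each molecule brings one double bond to the reaction, and the pairing across them is carbon to nitrogen and oxygen to carbon. C2-N6 forms as a new bond between the acid carbon and the imine nitrogen. O1-C8 forms as a new bond between the carbonyl oxygen and the amidine carbon. C2-O1 drops to a single bond, and C8-N6 drops to a single bond. The product `C[C@:2]1(O)[NH:6][C@@:8](C)(N)[O:1]1` holds a new ring of two carbons, one oxygen and one nitrogen. In it C2 bears methyl, hydroxyl, O1 and N6, C8 bears methyl, amino, O1 and N6, and N6 bears its hydrogen and two ring bonds to carbon.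

In this class two molecules meet at the saddle point; level, geometries and harmonic frequencies: B3LYP-D3(BJ)/def2-SVP, gas phase; both barriers count from the separated molecules. No vibration is ever at rest; what all of them keep at absolute zero is the zero-point energy, and its change enters the barrier. The electronic barrier of this step, 37.7 kcal/mol, becomes 38.9 kcal/mol with zero-point energy: the correction amounts to +1.2 kcal/mol. 46 steps counted for the class: a median correction of +1.6 kcal/mol, four in five between +0.9 kcal/mol and +2.3 kcal/mol; this step's correction lies inside that range. For a further step of the class: its electronic barrier plus 1.6 kcal/mol, margin 0.7 kcal/mol: enough in at least four of five counted steps. On this step the rule predicts 39.3 kcal/mol, the calculation finds 38.9 kcal/mol, 0.4 kcal/mol away, inside the margin.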